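`C/[CH:7]=[CH:8]/[CH2:9][CH2:5]/[CH:2]=[CH:3]/c1ccccc1`

One bond has to be made and one has to be broken: C7-C3 forms and C9-C5 breaks. The starting molecule is `C/[CH:7]=[CH:8]/[CH2:9][CH2:5]/[CH:2]=[CH:3]/c1ccccc1`, a chain in which C7 and C3 are the outer ends of two double bonds and the C9-C5 single bond is the link between them. The product is `C[C@H:7]([CH:8]=[CH2:9])[C@H:3](c1ccccc1)[CH:2]=[CH2:5]`.

What happens to the four bonds in between? As drawn, C7-C8 drops to a single bond and C8-C9 rises to a double bond. On the other side C2-C3 drops to a single bond and C5-C2 rises to a double bond. C3 carries the phenyl group and C7 the methyl group, so the new bond joins two carbon atoms that each become a stereocentre.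

What shape does the saddle point have? The reacting atoms C7, C8, C9, C5, C2 and C3 form a ring of six atoms there, and the calculation finds it as a chair. The saddle point and the minima on both sides were optimised at B3LYP-D3(BJ)/def2-SVP in the gas phase; every other level named below is a single point on those structures.

How high is the barrier, and how does the number differ between these levels? A convention comes before any energy: energies are given in electronic energy at B3LYP-D3(BJ)/def2-SVP in the gas phase, unless something else is named, and a barrier is counted from the reactant at its lowest located minimum.

What does the plain variant with another basis set do? In the calculation, going from B3LYP-D3(BJ)/def2-SVP to B3LYP/6-31G(d)//B3LYP-D3(BJ)/def2-SVP, in electronic energy in the gas phase, raises the barrier, counted from the reactant at its lowest located minimum, by 6.2 kcal/mol.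

And the next two levels? Here going from B3LYP-D3(BJ)/def2-SVP to M06-2X/6-311+G(d,p)//B3LYP-D3(BJ)/def2-SVP, in electronic energy in the gas phase, raises the barrier, counted from the reactant at its lowest located minimum, by 2.7 kcal/mol. For the level after that, going from B3LYP-D3(BJ)/def2-SVP to PBE0-D3(BJ)/def2-SVP//B3LYP-D3(BJ)/def2-SVP, in electronic energy in the gas phase, raises the barrier, counted from the reactant at its lowest located minimum, by 2.7 kcal/mol.

What of the two range-separated levels? For one of them, going from B3LYP-D3(BJ)/def2-SVP to ωB97M-V/def2-TZVP//B3LYP-D3(BJ)/def2-SVP, in electronic energy in the gas phase, raises the barrier, counted from the reactant at its lowest located minimum, by 5.4 kcal/mol. For the other, going from B3LYP-D3(BJ)/def2-SVP to ωB97X-D/def2-SVP//B3LYP-D3(BJ)/def2-SVP, in electronic energy in the gas phase, raises the barrier, counted from the reactant at its lowest located minimum, by 6.9 kcal/mol.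

Which barriers stand behind these shifts? Computed for this one saddle point, keeping the structures of the saddle point and of the minima on both sides as B3LYP-D3(BJ)/def2-SVP gave them, the barrier in electronic energy above the reactant at its lowest located minimum in the gas phase is 33.8 kcal/mol at B3LYP-D3(BJ)/def2-SVP, 40.0 kcal/mol at B3LYP/6-31G(d), 36.5 kcal/mol at M06-2X/6-311+G(d,p), 36.5 kcal/mol at PBE0-D3(BJ)/def2-SVP, 39.2 kcal/mol at ωB97M-V/def2-TZVP and 40.7 kcal/mol at ωB97X-D/def2-SVP.

Where does the product lie relative to the starting molecule? The geometry's own level yields a 7.8 kcal/mol reaction energy in electronic energy between the separate, relaxed molecules of the two sides at B3LYP-D3(BJ)/def2-SVP in the gas phase. The single points then give a 12.6 kcal/mol reaction energy in electronic energy between the separate, relaxed molecules of the two sides at B3LYP/6-31G(d)//B3LYP-D3(BJ)/def2-SVP in the gas phase, followed by a 4.7 kcal/mol reaction energy in electronic energy between the separate, relaxed molecules of the two sides at M06-2X/6-311+G(d,p)//B3LYP-D3(BJ)/def2-SVP in the gas phase. Next comes an 8.1 kcal/mol reaction energy in electronic energy between the separate, relaxed molecules of the two sides at PBE0-D3(BJ)/def2-SVP//B3LYP-D3(BJ)/def2-SVP in the gas phase. The remaining two levels bring a 4.8 kcal/mol reaction energy in electronic energy between the separate, relaxed molecules of the two sides at ωB97M-V/def2-TZVP//B3LYP-D3(BJ)/def2-SVP in the gas phase and a 6.5 kcal/mol reaction energy in electronic energy between the separate, relaxed molecules of the two sides at ωB97X-D/def2-SVP//B3LYP-D3(BJ)/def2-SVP in the gas phase.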